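Which bonds have to be made and broken in the step `C[C@H:3]1[C:8](=[O:2])[CH2:4][CH:1]=[C:6]1C(F)(F)F>>C/[CH:3]=[C:6](/C(F)(F)F)[CH:1]=[CH2:4].[C-:8]#[O+:2]`, and what stands at the reacting atoms?

The step drawn here, read from left to right, is a cheletropic loss of carbon monoxide from a cyclic ketone to a diene.

C3-C8 and C4-C8 break, and these are the two bonds that tie C8 to the rest of the molecule. The reactant is a five-membered cyclic ketone with one double bond in the ring. Its carbonyl carbon C8, double-bonded to O2, lies between C3 and C4. C3 is a stereocentre that carries a methyl group and one hydrogen and is also bonded to C6. C4 is a methylene group bonded to C1. C1, with one hydrogen, is double-bonded to C6, which carries the trifluoromethyl group. On the product side stand two molecules: an open-chain diene and carbon monoxide. In the diene, C3-C6 rises to a double bond, C1-C4 rises to a double bond, and C6-C1 drops to a single bond. C4 is now the methylene end of the diene. C3 is now an alkene carbon, and its double bond to C6 is drawn with the methyl group and the trifluoromethyl group on opposite sides. C8-O2, a double bond in the ketone, is drawn as a triple bond in carbon monoxide, with a formal negative charge on C8 and a formal positive charge on O2.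

Reaction energies are differences between the separate, relaxed molecules of the two sides; electronic energies in the gas phase are used throughout; the geometries come from B3LYP-D3(BJ)/def2-SVP and stay the same at both levels. The reaction energy of this step is 30.0 kcal/mol at B3LYP-D3(BJ)/def2-SVP, 25.4 kcal/mol at ωB97M-V/def2-TZVP: the reaction energy shifts by -4.6 kcal/mol. Within the class, over 454 counted steps, the median shift is -4.6 kcal/mol, with eight of ten between -6.5 kcal/mol and -3.4 kcal/mol; among those counted, this step lies inside that span. For a further step of this class, the class's rule gives that step's reaction energy at ωB97M-V/def2-TZVP as the one at B3LYP-D3(BJ)/def2-SVP less 4.6 kcal/mol, with a margin of 1.9 kcal/mol, as far as that span reaches from the median; it is the shift's spread that the margin measures: how near either level comes to the true value is another matter. Worked on this step, 30.0 kcal/mol less 4.6 kcal/mol makes 25.4 kcal/mol: the value at ωB97M-V/def2-TZVP, to the tenth.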